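As a synthetic chemist I start where the forecaster started. The forecaster was shown the structures, the bonds that change, the level and the medium, and it saw no number from the calculation. It could see no energy, no bond length and no charge. From the drawing alone it had to reach a barrier, two lengths at the transition state and a view of where that transition state sits.

The drawing is this: `CC(=O)[CH:9]=[N+:2]=[N-:1].CC(C)[C:7]#[C:8]C>>CC(=O)[C@@H:9]1[N:2]=[N:1][C:8](C)=[C:7]1C(C)C`. As drawn, from left to right, this step is a 1,3-dipolar cycloaddition of a diazo compound to an alkyne. Partner A is `CC(=O)[CH:9]=[N+:2]=[N-:1]`, which bears N1, N2 and C9, and partner B is `C[C:8]#[C:7]C(C)C`, which bears C7 and C8.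

Reading the structures is the easy part. C9 carries a hydrogen and the carbonyl group of an acetyl unit, and it is bonded to N2, which is in turn bonded to the terminal nitrogen N1. On the other molecule, C7 carries an isopropyl group and C8 carries a methyl group. Two bonds form, C9-C7 and N1-C8, and they close a ring of five atoms: C9, N2, N1, C8 and C7. C7-C8 drops to a double bond. C9-N2 drops to a single bond. C9 keeps its hydrogen and its carbonyl group in the product.

The forecaster reasoned that the acyl group on C9 pulls electron density out of the dipole and, mistakenly, that this makes C9 the electrophilic end; in a diazo compound the carbon is the nucleophilic end. It reasoned that the filled orbitals of the alkyne are not very high and that its substituents block approach. The forecaster thought the acyl group would also reduce the nucleophilicity of the carbon end, with no strong donor on the alkyne to match it. It expected the loss of entropy on joining two molecules to add to the cost. The forecaster concluded that these costs should make the step sluggish.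

For the two new bonds, the forecaster reasoned that the supposedly electrophilic C9 would drive C9-C7 and that the isopropyl group on C7 would hinder it. It expected C9-C7 to be shorter than N1-C8 at the transition state. The forecaster pictured both forming bonds as still long and the alkyne as hardly bent. It concluded that the transition state would be central.

Now to the calculation: unless something else is named, an energy here is a free energy (harmonic, 1 atm) at ωB97X-D/def2-TZVP on geometries from B3LYP-D3(BJ)/def2-SVP in the gas phase and a barrier is counted from the separated molecules.

The climb is the first thing a chemist asks about. The calculation arrives at a barrier of 36.8 kcal/mol in free energy (harmonic, 1 atm) above the separated molecules at ωB97X-D/def2-TZVP//B3LYP-D3(BJ)/def2-SVP in the gas phase. The blind forecast of 29.0 kcal/mol for the barrier in free energy (harmonic, 1 atm) above the separated molecules at ωB97X-D/def2-TZVP//B3LYP-D3(BJ)/def2-SVP in the gas phase proved 7.8 kcal/mol too low. The step as a whole comes to a -28.4 kcal/mol reaction energy in free energy (harmonic, 1 atm) between the separate, relaxed molecules of the two sides at ωB97X-D/def2-TZVP//B3LYP-D3(BJ)/def2-SVP in the gas phase.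

Next comes the geometry of the saddle point, one new bond at a time. The optimised structure has C9-C7 at 2.28 Å at the transition state. The forecast of 2.28 Å for C9-C7 proved exactly right, which counts as a hit. For the second new bond, the same structure has N1-C8 at 2.21 Å. The forecast of 2.40 Å for N1-C8 proved 0.19 Å too long. The forecast that C9-C7 would be shorter than N1-C8 at the transition state does not hold. The finished ring holds C9-C7 at 1.50 Å at the product end of the path and N1-C8 at 1.43 Å.

Looking across the two partners, the gap from the HOMO of partner A to the LUMO of partner B at B3LYP-D3(BJ)/def2-SVP, 8.1 eV, is larger than the gap from the HOMO of partner B to the LUMO of partner A at B3LYP-D3(BJ)/def2-SVP, 4.6 eV.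

That leaves the question of where the saddle point sits between the two ends of the step. By bond order is meant the Wiberg bond order in the IAO basis, by charge the IAO charge, at B3LYP-D3(BJ)/def2-SVP. Along the path the bonds change in one stage. The computed structure has C9-C7 with a bond order of 0.29 at the transition state and N1-C8 with a bond order of 0.30. The bonds already present in the partners stand at C9-N2 with a bond order of 1.25, C7-C8 with a bond order of 2.45 and N2-N1 with a bond order of 2.27. C9-C7 has covered 29% of the way to its product bond order, and N1-C8 has covered 27% of the way to its product bond order. C9-C7 and N1-C8 are about equally far along at the transition state, with a synchronicity of 0.97 at the transition state. On average the two forming bonds stand at 28% of their change in bond order at the transition state. The blind forecast that the transition state would be central does not hold: the transition state is early.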